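`N[C:6](N)=[N:8]O.C/[CH:3]=[CH:1]\N`

What becomes of C1-C6, C3-N8, C1-C3 and C6-N8 in `N[C:6](N)=[N:8]O.C/[CH:3]=[CH:1]\N>>C[C@@H:3]1[N:8](O)[C:6](N)(N)[C@@H:1]1N`, and how high is the barrier of this step?

In this step, as in every member of its class, a carbon-carbon bond forms, a carbon-nitrogen bond forms, a carbon-carbon double bond becomes a single bond and a carbon-nitrogen double bond becomes a single bond; the members are steps that start from two molecules, all from a public data set and recomputed here. In the steps of one class the same bonds change and the same ones share an atom; the members have at most 10 non-hydrogen atoms.

Let us take the two molecules in turn. One is a hydroxyguanidine: C6 carries two amino groups and a double bond to N8, and N8 carries a hydroxyl group. The other is an enamine: C1 and C3 share a double bond, C1 carries an amino group and one hydrogen, C3 carries a methyl group and one hydrogen, and as drawn the amino and methyl groups stand cis across that double bond. Now the pairing of the atoms. C1-C6 forms, joining the amino-bearing carbon of the enamine to the diamino carbon. C3-N8 forms, joining the methyl-bearing carbon to the nitrogen that holds the hydroxyl group. C1-C3 drops to a single bond, and C6-N8 drops to a single bond. At the saddle point the reacting atoms C1, C3, C6 and N8 form a ring of four atoms. New in the product is the four-membered ring C1, C3, N8, C6, in which C6 has four single bonds, N8 has three, and C1 and C3 are stereocentres with one hydrogen each.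

In this class two molecules meet at the saddle point; its barriers here are measured from the separated molecules, at B3LYP-D3(BJ)/def2-SVP, on that level's own geometries and harmonic frequencies, each gas ideal at 1 atm, 298.15 K. The Gibbs free energy of activation is the electronic barrier plus the changes in zero-point energy and thermal enthalpy, plus the entropy term, which is minus the temperature times the change in entropy. This step has an electronic barrier of 59.6 kcal/mol; in free energy it stands at 72.7 kcal/mol: a correction of +13.1 kcal/mol. +13.7 kcal/mol is the entropy term by itself: where two molecules moved and turned freely, one unit does so at the saddle point, and the rest has become vibration. Over 82 counted steps of the class: a median correction of +13.4 kcal/mol, +12.1 kcal/mol to +14.4 kcal/mol for four in five; this step's correction lies inside that range. An estimate for a further step of the class: its electronic barrier and 13.4 kcal/mol on top, give or take 1.3 kcal/mol; at least four counted steps in five bear that out. Here: 73.0 kcal/mol by the sum, 72.7 kcal/mol by the calculation: 0.3 kcal/mol apart, inside the margin.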